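On the left of `CC/[N:4]=[C:7](\C)[N:5](CC#N)[C:8](C)=O>>CC[N:4](/[C:7](C)=[N:5]/CC#N)[C:8](C)=O`, an ethyl group sits on N4, a cyanomethyl group and an acetyl group sit on N5, and a methyl group sits on C7, the carbon between the two nitrogens. As drawn, from left to right, this step is a 1,3-shift of an acyl group between the two nitrogens of an amidine. C8 is the carbonyl carbon of that acetyl group, bonded to its oxygen, to a methyl group and, in the reactant, to N5. N5 there has three carbon neighbours and N4 two, and neither nitrogen bears a hydrogen. C7 is joined to N4 by the double bond of the amidine and to N5 by a single bond. Across the step C8 passes from N5 to N4: the C8-N5 bond breaks and the C8-N4 bond forms. The N5-C7 bond rises to a double bond and the C7-N4 bond drops to a single bond. In the product N4 has three carbon neighbours, C7, C8 and the ethyl carbon, and N5 has two, C7 and the methylene carbon of the cyanomethyl group.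

One level serves throughout, B3LYP-D3(BJ)/def2-SVP, and the energies are electronic; barriers are heights above the reactant at its lowest located minimum; the structures are the gas-phase ones throughout, and a solvent model is laid on them in single-point calculations. For this step the calculation gives a barrier of 30.2 kcal/mol in the gas phase and of 26.4 kcal/mol in a conductor-like polarizable continuum model of acetonitrile; the shift with the change of medium is -3.8 kcal/mol. In the class as counted, 86 steps, the median shift of the barrier is -2.1 kcal/mol; eight of ten lie between -3.8 kcal/mol and -0.8 kcal/mol; this step is one of the counted; it lies at the lower edge of that span. With a further step of the class in view, the barrier in the conductor-like model of acetonitrile is estimated as the one in the gas phase less 2.1 kcal/mol; that estimate has a margin of 1.7 kcal/mol, the span's greatest distance from the median; the margin is as wide as the shift scatters in the class and says nothing of a model's accuracy; the margin of this class is larger than half of its median shift (1.7 kcal/mol against 2.1 kcal/mol): in eight of ten counted steps the barrier shifts the same way, by -3.8 kcal/mol at one end and -0.8 kcal/mol at the other. Taking this step as the case, 30.2 kcal/mol less 2.1 kcal/mol is 28.1 kcal/mol; computed in the conductor-like model of acetonitrile, the barrier is 26.4 kcal/mol, and that leaves 1.7 kcal/mol, inside the margin; had nothing been taken off, 3.8 kcal/mol would lie between the two.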